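This case starts from what a reader of the drawing alone could have. The forecaster had the structures, the bonds that change, the level and the medium, and the numbers of the calculation stayed out of its sight. The drawn reaction is `C[Si](C)(C)/C=C(Cl)/[CH:9]=[CH:3]\[CH:2]=[CH:1]/[CH3:5]>>C[Si](C)(C)/C=C(\Cl)[CH2:9]/[CH:3]=[CH:2]\[CH:1]=[CH2:5]`.

As drawn, from left to right, this step is a [1,5]-sigmatropic hydrogen shift.

The structures can be read directly. In the reactant H5 sits on C5, the methyl carbon at one end of a chain that runs C5, C1, C2, C3, C9, with double bonds at C1-C2 and C3-C9. C9 is joined to the carbon bearing the chlorine atom, and that carbon is doubly bonded to the carbon carrying the trimethylsilyl group. Across the step H5-C5 breaks and H5-C9 forms. In the same step C5-C1 rises to a double bond, C2-C3 rises to a double bond, C1-C2 drops to a single bond and C3-C9 drops to a single bond. In the product C9 is a saturated carbon carrying the former H5, and C5 is a methylene end.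

The forecaster pictured the cis geometry of the chain bringing its two ends close enough for H5 to pass from C5 to C9. The forecaster reasoned that the two bonds to hydrogen would change in concert with the shifting double bonds. It reasoned that the conjugation with the chlorine- and silicon-bearing alkene would be lost in the product, and it expected this loss to make the shift harder than in a bare pentadiene. The entropy cost of the cyclic arrangement should add to that difficulty. The forecaster concluded with a figure for the free-energy barrier that should reflect both costs. The forecaster guessed a length for each bond to hydrogen at the saddle point, and it expected the breaking H5-C5 bond to be slightly longer than the forming H5-C9 bond. It pictured the hydrogen bridging the two carbons in a fairly symmetric way, and it expected a central transition state.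

With the forecast laid out, the calculation can be taken up point by point. The level is ωB97M-V/def2-TZVP//B3LYP-D3(BJ)/def2-SVP in the gas phase and the energies are given in free energy (low modes after Grimme, 1 M), unless something else is named; a barrier is counted from the minimum at the reactant end of the path.

For the height of the climb, on the geometries optimised at B3LYP-D3(BJ)/def2-SVP, the saddle point's and those of the minima on both sides, the barrier in free energy (low modes after Grimme, 1 M) above the minimum at the reactant end of the path in the gas phase comes to 32.4 kcal/mol at B3LYP-D3(BJ)/def2-SVP, 33.8 kcal/mol at B3LYP-D3(BJ)/6-31G(d), 35.1 kcal/mol at M06-2X/6-311+G(d,p), 30.4 kcal/mol at PBE0-D3(BJ)/def2-SVP and 35.3 kcal/mol at ωB97M-V/def2-TZVP. The blind forecast of 35.0 kcal/mol for the barrier in free energy (low modes after Grimme, 1 M) above the minimum at the reactant end of the path at ωB97M-V/def2-TZVP//B3LYP-D3(BJ)/def2-SVP in the gas phase was 0.3 kcal/mol too low, which counts as a hit. For the balance of the whole step, the calculation has a reaction energy in free energy (low modes after Grimme, 1 M) between the minima at the two ends of the path at ωB97M-V/def2-TZVP//B3LYP-D3(BJ)/def2-SVP in the gas phase that comes to 1.7 kcal/mol.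

The geometry comes next. For the forming bond, the optimised structures have H5-C9 at 1.10 Å at the product end of the path and H5-C9 at 1.46 Å at the transition state. The forecast of 1.40 Å for H5-C9 was 0.06 Å too short, which counts as a hit. For the breaking bond, the path begins with H5-C5 at 1.10 Å at the reactant end of the path and reaches H5-C5 at 1.43 Å at the transition state. The forecast of 1.44 Å for H5-C5 was 0.01 Å too long, which counts as a hit. Set side by side, H5-C9 at the transition state, 1.46 Å, and H5-C5, 1.43 Å, are about the same.

Lengths alone leave open how far each bond has travelled, and bond orders address that question. Bond orders are Wiberg bond orders in the IAO basis and charges are IAO charges, at B3LYP-D3(BJ)/def2-SVP. The saddle point carries an H5-C9 bond order of 0.43 at the transition state and an H5-C5 bond order of 0.46. Along the carbon chain, the calculation has a C5-C1 bond order of 1.42 and a C2-C3 bond order of 1.52. The remaining two chain bonds come in with a C1-C2 bond order of 1.39 and a C3-C9 bond order of 1.29.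

Returning to the two bonds to hydrogen, H5-C9 stands at 47% of its change in bond order, and H5-C5 stands at 52% of its change in bond order. On average the two forming and breaking bonds stand at 49% of their change in bond order. The same structure has a synchronicity of 0.95 at the transition state. The blind forecast that the transition state would be central holds: the saddle point is central.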